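Start with the drawing. In `CO[c:4]1[cH:1][cH:7]o[cH:3]1` a methoxy group sits on C4, and C3 is the ring carbon right beside it, between C4 and the ring oxygen. C7 lies on the other side of the ring oxygen, with C1 between it and C4, and carries only hydrogen. The partner `Fc1ccc(C[CH:6]=[O:9])cc1` is an aldehyde: C6 is double-bonded to O9, and a methylene on C6 leads to a fluorophenyl ring.

Two bonds form on each path, and the fork is which furan end takes which carbonyl end. On the meta paths C3-C6 forms and C7-O9 forms, drawn here for exo meta: `CO[c:4]1[cH:1][cH:7]o[cH:3]1.Fc1ccc(C[CH:6]=[O:9])cc1>>CO[C:4]1=[CH:1][C@H:7]2O[C@@H:3]1[C@H:6](Cc1ccc(F)cc1)[O:9]2`. On the para paths C7-C6 forms and C3-O9 forms, drawn here for exo para: `CO[c:4]1[cH:1][cH:7]o[cH:3]1.Fc1ccc(C[CH:6]=[O:9])cc1>>CO[C:4]1=[CH:1][C@H:7]2O[C@@H:3]1[O:9][C@@H:6]2Cc1ccc(F)cc1`. Endo and exo share these bonds and differ by name, and the drawn products are stereoisomers within each pair: exo meta `CO[C:4]1=[CH:1][C@@H:7]2[O:9][C@@H:6](Cc3ccc(F)cc3)[C@H:3]1O2`, exo para `CO[C:4]1=[CH:1][C@H:7]2O[C@@H:3]1[O:9][C@@H:6]2Cc1ccc(F)cc1`, endo para `CO[C:4]1=[CH:1][C@H:7]2O[C@@H:3]1[O:9][C@H:6]2Cc1ccc(F)cc1`, endo meta `CO[C:4]1=[CH:1][C@H:7]2[O:9][C@@H:6](Cc3ccc(F)cc3)[C@@H:3]1O2`. On all four paths the reacting atoms form a ring of six atoms at the transition state. In the drawn products C4-C1 rises to a double bond, C3-C4 drops to a single bond, C1-C7 drops to a single bond, and C6-O9 drops to a single bond.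

The forecaster reasoned that the methoxy group on C4 would push density onto C3 and make it the most nucleophilic furan end. It reasoned that C6 would be the electrophilic carbonyl end and O9 the nucleophilic one. The forecaster expected that C3 would bond to C6 and C7 to O9, and that both meta paths would lie below both para paths. The forecaster judged that the benzyl group would bring the endo approach no reward and some cost, so exo should lie slightly below endo within each pair. The barriers should then rise in the order exo meta, endo meta, exo para, endo para.

The level is ωB97M-V/def2-TZVP//B3LYP-D3(BJ)/def2-SVP in the gas phase, the energies are given in electronic energy and a barrier is counted from the separated molecules, unless something else is named. On the sequence of the four paths, the blind forecast that the barriers would rise in the order the exo meta path, the endo meta path, the exo para path and the endo para path does not hold: in rising order of the barrier in electronic energy above the separated molecules at ωB97M-V/def2-TZVP//B3LYP-D3(BJ)/def2-SVP in the gas phase: the endo meta path, 18.1 kcal/mol, and the exo meta path, 18.6 kcal/mol, about the same; the endo para path, 23.3 kcal/mol; the exo para path, 24.4 kcal/mol.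

Now the meta pair on its own. The barrier in electronic energy above the separated molecules at ωB97M-V/def2-TZVP//B3LYP-D3(BJ)/def2-SVP in the gas phase of the endo meta path and that of the exo meta path lie 0.5 kcal/mol apart, which counts as about the same. The endo meta path and the exo meta path lie too close to name a winner.

Across the fork, the barrier in electronic energy above the separated molecules at ωB97M-V/def2-TZVP//B3LYP-D3(BJ)/def2-SVP in the gas phase of the endo para path lies 5.2 kcal/mol above that of the endo meta path. For the other para path, the barrier in electronic energy above the separated molecules at ωB97M-V/def2-TZVP//B3LYP-D3(BJ)/def2-SVP in the gas phase of the exo para path lies 6.3 kcal/mol above that of the endo meta path. The series as a whole covers a range of 6.3 kcal/mol between the lowest and the highest value of the barrier in electronic energy above the separated molecules at ωB97M-V/def2-TZVP//B3LYP-D3(BJ)/def2-SVP in the gas phase in the series.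

Next, the transition states themselves. The charges are IAO charges and the bond orders are of Wiberg's kind, in the IAO basis, at B3LYP-D3(BJ)/def2-SVP. The transition state is central in all four paths.

Bond by bond, then. On average the two forming bonds stand at 51% of their change in bond order at the transition state of the exo meta path, and at the transition state of the exo meta path, C7-O9 is less advanced than C3-C6. That same structure has a synchronicity of 0.68 at the transition state of the exo meta path. Over to exo para. On average the two forming bonds stand at 52% of their change in bond order at the transition state of the exo para path, and at the transition state of the exo para path, C7-C6 is further along than C3-O9. That structure has a synchronicity of 0.74 at the transition state of the exo para path. Then endo para. On average the two forming bonds stand at 52% of their change in bond order at the transition state of the endo para path, and at the transition state of the endo para path, C7-C6 is further along than C3-O9. Here the calculation has a synchronicity of 0.73 at the transition state of the endo para path. Then endo meta. On average the two forming bonds stand at 50% of their change in bond order at the transition state of the endo meta path, and at the transition state of the endo meta path, C3-C6 is further along than C7-O9. This one comes with a synchronicity of 0.73 at the transition state of the endo meta path.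

Charges are worth writing down beside each other. For the furan ends, the calculation has a charge of 0.02 e on C3 at the transition state of the exo meta path and a charge of 0.18 e on C7. The carbonyl pair there shows a charge of 0.14 e on C6 and a charge of -0.54 e on O9. Across the fork, the furan ends show a charge of 0.04 e on C7 at the transition state of the exo para path and a charge of 0.13 e on C3. The carbonyl pair there shows a charge of 0.13 e on C6 and a charge of -0.52 e on O9. With the endo approach on that same fork, the furan ends show a charge of 0.04 e on C7 at the transition state of the endo para path and a charge of 0.13 e on C3. Back on the other fork, the furan ends show a charge of 0.01 e on C3 at the transition state of the endo meta path and a charge of 0.19 e on C7.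

Now the product side, path by path. The first entry is a reaction energy on the exo meta path of -6.0 kcal/mol in electronic energy between the separate, relaxed molecules of the two sides at ωB97M-V/def2-TZVP//B3LYP-D3(BJ)/def2-SVP in the gas phase. Beside it goes a reaction energy on the exo para path of -5.6 kcal/mol in electronic energy between the separate, relaxed molecules of the two sides at ωB97M-V/def2-TZVP//B3LYP-D3(BJ)/def2-SVP in the gas phase. Then comes a reaction energy on the endo para path of -5.1 kcal/mol in electronic energy between the separate, relaxed molecules of the two sides at ωB97M-V/def2-TZVP//B3LYP-D3(BJ)/def2-SVP in the gas phase. The fourth entry is a reaction energy on the endo meta path of -6.2 kcal/mol in electronic energy between the separate, relaxed molecules of the two sides at ωB97M-V/def2-TZVP//B3LYP-D3(BJ)/def2-SVP in the gas phase.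

One more set of barriers goes in these notes. The exo meta path has a barrier of 16.0 kcal/mol in electronic energy above the separated molecules at B3LYP-D3(BJ)/def2-SVP in the gas phase on the exo meta path. Next to it stands a barrier of 21.4 kcal/mol in electronic energy above the separated molecules at B3LYP-D3(BJ)/def2-SVP in the gas phase on the exo para path. Then comes a barrier of 19.6 kcal/mol in electronic energy above the separated molecules at B3LYP-D3(BJ)/def2-SVP in the gas phase on the endo para path. The set is complete with a barrier of 15.5 kcal/mol in electronic energy above the separated molecules at B3LYP-D3(BJ)/def2-SVP in the gas phase on the endo meta path.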